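`O=[C:2]=[CH:9]Br.COC[CH:7]=[O:3]`

Bonds to track: C9-C7 forms and C2-O3 forms, while C9-C2 drops to a single bond and C7-O3 drops to a single bond. The starting molecules are `O=[C:2]=[CH:9]Br` and `COC[CH:7]=[O:3]`. In the first, C9 carries the bromine and a hydrogen, and C2 is the carbon between C9 and the terminal oxygen. In the second, C7 is the aldehyde carbon, O3 is its oxygen, and the methoxymethyl group hangs on C7.

C2 is already joined to C9 and C7 is already joined to O3, so the two new bonds close a ring through all four of these atoms. Written out, the step is `O=[C:2]=[CH:9]Br.COC[CH:7]=[O:3]>>COC[C@H:7]1[C@H:9](Br)[C:2](=O)[O:3]1`. Each drawn product has a four-membered ring holding a lactone. Inside that ring, C2 keeps its oxygen as a carbonyl, C9 keeps the bromine and C7 keeps the methoxymethyl group.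

Both paths share this list of bonds, and the fork is one of relative stereochemistry. The trans lactone path leads to `COC[C@@H:7]1[O:3][C:2](=O)[C@H:9]1Br` and the cis lactone path leads to `COC[C@@H:7]1[O:3][C:2](=O)[C@@H:9]1Br`. Neither C7 nor C9 is a stereocentre in the starting molecules, and both are stereocentres in the products. C7 is drawn with the same configuration in the two products, and the difference lies at C9.

A note on terms before going on: by bond order is meant the Wiberg bond order in the IAO basis, at B3LYP-D3(BJ)/def2-SVP.

Open questions for each path: how long are C9-C7 and C2-O3 at the transition state, how far have the two forming bonds come, and how high is the barrier? And what separates one transition state from the other?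

Take the trans lactone path. Its optimised structure has C9-C7 at 2.34 Å and C2-O3 at 1.76 Å at the transition state of the trans lactone path. For the progress of these bonds, on average the two forming bonds stand at 36% of their change in bond order.

Now the cis lactone path. The calculation finds C9-C7 at 2.30 Å and C2-O3 at 1.80 Å at the transition state of the cis lactone path. Here on average the two forming bonds stand at 34% of their change in bond order.

On to the heights of the two paths. The level is ωB97M-V/def2-TZVP//B3LYP-D3(BJ)/def2-SVP in the gas phase and the energies are given in electronic energy, unless something else is named; a barrier is counted from the separated molecules. Setting the two paths side by side, from the trans lactone path to the cis lactone path the barrier in electronic energy above the separated molecules at ωB97M-V/def2-TZVP//B3LYP-D3(BJ)/def2-SVP in the gas phase goes up by 1.1 kcal/mol, from 17.1 kcal/mol to 18.2 kcal/mol. For the verdict, the trans lactone path is favoured over the cis lactone path, of the paths computed.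

What separates the two transition states? Start with the carbon-carbon contact: C9-C7 at the transition state of the cis lactone path, 2.30 Å, is shorter than that bond at the transition state of the trans lactone path, 2.34 Å. For the carbon-oxygen contact, C2-O3 at the transition state of the trans lactone path, 1.76 Å, is shorter than that bond at the transition state of the cis lactone path, 1.80 Å.

How far have the forming bonds come on each path? The mean share of their change in bond order that the two forming bonds have made at the transition state of the trans lactone path, 36%, and that at the transition state of the cis lactone path, 34%, are about the same. As for the position along the path, the transition state is early in both paths.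

How evenly do the two forming bonds share the change? The synchronicity at the transition state of the trans lactone path, 0.79, is smaller than that at the transition state of the cis lactone path, 0.85.

Next, the two ends of the step, the products against the starting molecules. Here the reaction energy in electronic energy between the separate, relaxed molecules of the two sides at ωB97M-V/def2-TZVP//B3LYP-D3(BJ)/def2-SVP in the gas phase on the trans lactone path, -39.4 kcal/mol, is lower than that on the cis lactone path, -38.1 kcal/mol.

One last look, at the level of the geometries themselves: the barrier in electronic energy above the separated molecules at B3LYP-D3(BJ)/def2-SVP in the gas phase on the trans lactone path, 13.4 kcal/mol, and that on the cis lactone path, 14.2 kcal/mol, are about the same.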